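I read the drawing. I see `[CH2:2]=[N+:7]1CCC(=O)[N-:5]1`: a five-membered ring with a carbonyl group. The carbonyl carbon is bonded to N5, and N5 bears the formal negative charge. N7 bears the formal positive charge and a double bond to the methylene end, C2. The other partner is `[CH:4]#[C:1]C(C)C`, with an isopropyl group on C1 and a hydrogen on C4. Its twin is `[CH:4]#[C:1]C(F)(F)F`, with a trifluoromethyl group on C1. The reaction as drawn for the isopropyl member is `O=C1CC[N+:7](=[CH2:2])[N-:5]1.CC(C)[C:1]#[CH:4]>>CC(C)[C:1]1=[CH:4][N:5]2C(=O)CC[N:7]2[CH2:2]1`. Two bonds form: C2-C1 and N5-C4. C2-N7 drops to a single bond, and C1-C4 drops from a triple to a double bond. The one change sits directly on C1, and C1 takes a new bond.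

What should that group do? The forecaster reasoned that the filled orbital of the dipole would donate into the empty orbital of the alkyne. It expected the trifluoromethyl group to lower that empty orbital and pull electron density out of the triple bond. It expected the isopropyl group to do the opposite in a mild way. The forecaster judged the two groups to be roughly the same size. It concluded that the difference would be almost entirely electronic. The forecaster expected the trifluoromethyl member to have the lower barrier. It also guessed a figure for the gap.

What follows is electronic energy at ωB97M-V/def2-TZVP on geometries from B3LYP-D3(BJ)/def2-SVP in the gas phase, with each barrier counted from the separated molecules, wherever nothing else is named. As to the order of the two barriers, the blind forecast that the trifluoromethyl member would have the lower barrier holds: the barrier in electronic energy above the separated molecules at ωB97M-V/def2-TZVP//B3LYP-D3(BJ)/def2-SVP in the gas phase for the trifluoromethyl member, 3.7 kcal/mol, is lower than that for the isopropyl member, 11.1 kcal/mol. The blind forecast of 4.0 kcal/mol for the gap by which the trifluoromethyl member would lie below the other, both barriers taken in electronic energy above the separated molecules at ωB97M-V/def2-TZVP//B3LYP-D3(BJ)/def2-SVP in the gas phase, came out 3.4 kcal/mol too small. Set side by side, the barrier in electronic energy above the separated molecules at ωB97M-V/def2-TZVP//B3LYP-D3(BJ)/def2-SVP in the gas phase of the isopropyl member lies 7.4 kcal/mol above that of the trifluoromethyl member.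

Now I look inside each transition state. The bond orders are of Wiberg's kind, in the IAO basis, at B3LYP-D3(BJ)/def2-SVP. I take C2-C1 now, the bond that ends on the carbon carrying the changed group. C2-C1 has covered 33% of the way to its product bond order at the transition state of the isopropyl member, and C2-C1 has covered 28% of the way to its product bond order at the transition state of the trifluoromethyl member. Next I ask about N5-C4, at the carbon with the hydrogen. The two members are about the same in the mean share of their change in bond order that the two forming bonds have made and the share of its change in bond order that N5-C4 has made, all at the transition state. I stay with the trifluoromethyl member for a moment: C2-C1 and N5-C4 are about equally far along at the transition state of the trifluoromethyl member. And where on the path do these saddle points sit? The transition state is early in both members.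

How evenly do the two bonds change? The synchronicity at the transition state of the trifluoromethyl member, 0.94, is larger than that at the transition state of the isopropyl member, 0.86. Where does the step end? The reaction energy in electronic energy between the separate, relaxed molecules of the two sides at ωB97M-V/def2-TZVP//B3LYP-D3(BJ)/def2-SVP in the gas phase for the isopropyl member, -58.2 kcal/mol, is higher than that for the trifluoromethyl member, -66.4 kcal/mol.

I finish with the barriers once more, on the level that made the geometries. The barrier in electronic energy above the separated molecules at B3LYP-D3(BJ)/def2-SVP in the gas phase for the isopropyl member, 6.9 kcal/mol, is higher than that for the trifluoromethyl member, -0.4 kcal/mol.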